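`COCc1cccc([C:7]#[N+:9][S-:6])c1.Cl[C:4]#[CH:8]`

Two bonds have to be made, C7-C8 and S6-C4, and the drawing shows where they go: `COCc1cccc([C:7]#[N+:9][S-:6])c1.Cl[C:4]#[CH:8]>>COCc1cccc(-[c:7]2[n:9][s:6][c:4](Cl)[cH:8]2)c1`. No bond is drawn as breaking outright. C7-N9 and C8-C4 are triple bonds on the left and ring bonds on the right. C4 bears the chlorine and C8 the hydrogen, while the aryl ring with its methoxymethyl group stays on C7. On the left N9 carries a formal positive charge and S6 a formal negative one; on the right both are neutral. The new ring has five members, with sulfur and nitrogen bonded to each other.

The step drawn here, read from left to right, is a 1,3-dipolar cycloaddition of a nitrile sulfide to an alkyne.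

What has to be known next? The structures tell which atoms join, and they give no height for the barrier. Any barrier for this step is a barrier at some level, so the origin of the geometries has to be pinned down. The saddle point and the minima on both sides were optimised at B3LYP-D3(BJ)/def2-SVP in gas phase. ωB97M-V/def2-TZVP and ωB97X-D/6-311+G(d,p) enter as single points on those geometries. Energies are given in electronic energy at B3LYP-D3(BJ)/def2-SVP in the gas phase, unless something else is named, and a barrier is counted from the separated molecules.

Two questions stay open. What does each single point do to the barrier, and what barrier does each level then report?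

Take ωB97M-V/def2-TZVP to begin with. Set against B3LYP-D3(BJ)/def2-SVP, ωB97M-V/def2-TZVP//B3LYP-D3(BJ)/def2-SVP raises the barrier, counted from the separated molecules, by 3.8 kcal/mol, both in electronic energy in the gas phase. A sceptic wants the second single point beside that figure before reading anything into it. Set against B3LYP-D3(BJ)/def2-SVP, ωB97X-D/6-311+G(d,p)//B3LYP-D3(BJ)/def2-SVP raises the barrier, counted from the separated molecules, by 5.2 kcal/mol, both in electronic energy in the gas phase.

A shift on its own leaves the height open. How high is the saddle point at each level? On the geometries optimised at B3LYP-D3(BJ)/def2-SVP, the saddle point's and those of the minima on both sides, the barrier in electronic energy above the separated molecules in the gas phase comes to 8.5 kcal/mol at B3LYP-D3(BJ)/def2-SVP, 12.3 kcal/mol at ωB97M-V/def2-TZVP and 13.7 kcal/mol at ωB97X-D/6-311+G(d,p).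

One quantity is still missing: what separates the two ends of the step, the separate molecules on the left and the product on the right? For the step as a whole, the calculation gives a reaction energy in electronic energy between the separate, relaxed molecules of the two sides at B3LYP-D3(BJ)/def2-SVP in the gas phase that comes to -84.3 kcal/mol. Beside it stands a reaction energy in electronic energy between the separate, relaxed molecules of the two sides at ωB97M-V/def2-TZVP//B3LYP-D3(BJ)/def2-SVP in the gas phase that comes to -90.6 kcal/mol. Then comes a reaction energy in electronic energy between the separate, relaxed molecules of the two sides at ωB97X-D/6-311+G(d,p)//B3LYP-D3(BJ)/def2-SVP in the gas phase that comes to -87.0 kcal/mol.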